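The forecaster's first thought on seeing the structures was that three nitrogens in a row should add across a carbon-carbon triple bond in one go. I start there too, but I want the atoms named before I retell anything.

I read the drawing. Partner A is `C=CC[N:1]=[N+:5]=[N-:2]`, which bears N1, N2 and N5, and partner B is `[CH:6]#[C:3]B(OC)OC`, which bears C3 and C6. N1 carries the allyl group. N5 is the middle nitrogen. N2 is the terminal nitrogen. C3 carries the boron with its two methoxy groups. C6 is the carbon at the end of the alkyne and bears a hydrogen. The whole change is `C=CC[N:1]=[N+:5]=[N-:2].COB(OC)[C:3]#[CH:6]>>C=CC[n:1]1[n:5][n:2][cH:6][c:3]1B(OC)OC`. N1-C3 forms. N2-C6 forms. The product is `C=CCn1nncc1B(OC)OC`, a five-membered ring with the allyl group and the boron group on neighbouring ring atoms. That much is on the page.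

Now the forecast, step by step. The forecaster reasoned that the empty orbital on boron would pull on the alkyne, and that the two oxygens would take back part of that pull. It reasoned that C6 would therefore be the natural target for N2. The forecaster expected N2-C6 to be the shorter of the two forming bonds at the saddle point. It expected N1-C3 to stay longer, since the orbital overlap at the substituted carbon should be poorer and the allyl and boron groups would meet there.

On the barrier, the forecaster argued that both the azide unit and the alkyne would have to bend away from linear. It thought that the payback from closing the ring would come only past the top. The pull of boron should take something off that cost, and the meeting of the two substituents should put something back. On the position, the forecaster judged that both distances would still stand above their ring values, and it concluded that the transition state would be central.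

That is the forecast. I turn to the calculation and begin with geometry.

I take the bond to the boron-bearing carbon. The optimised saddle point has an N1-C3 distance of 2.31 Å at the transition state. The forecast of 2.32 Å for N1-C3 is 0.01 Å longer than the calculated value and counts as a hit. At the other side of the ring I find an N2-C6 distance of 1.98 Å. On this second distance, the forecast of 2.14 Å for N2-C6 is 0.16 Å longer than the calculated value. For scale, the finished ring shows an N1-C3 distance of 1.37 Å at the product end of the path and an N2-C6 distance of 1.36 Å.

Is this a true saddle point? The vibrational analysis yields a single imaginary frequency of 426i cm-1. What moves in that mode? Of the stretching of the two forming bonds in the imaginary mode, N2-C6 makes up 79%.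

Next question: how far have the bonds come? I need a convention for that: bond orders are Wiberg bond orders in the IAO basis and charges are IAO charges, at B3LYP-D3(BJ)/def2-SVP. With it, the bond order of N2-C6 at the transition state, 0.42, is larger than that of N1-C3, 0.23. As fractions of the full change, N1-C3 stands at 18% of its change in bond order at the transition state, and N2-C6 stands at 30% of its change in bond order. One number for the pair: on average the two forming bonds stand at 24% of their change in bond order. The alkyne bond itself keeps a bond order of 2.46 for C3-C6. As for where the saddle point sits, the blind forecast that the transition state would be central does not hold: this is an early transition state.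

Does charge pass between the two molecules? The computed split leaves a net charge of -0.01 e on partner A at the transition state and a net charge of 0.01 e on partner B at the transition state. The frontier orbitals are my next check: the gap from the HOMO of partner A to the LUMO of partner B at B3LYP-D3(BJ)/def2-SVP, 6.7 eV, and the gap from the HOMO of partner B to the LUMO of partner A at B3LYP-D3(BJ)/def2-SVP, 6.9 eV, are about the same.

Only the energies remain. I fix the convention: the level is ωB97M-V/def2-TZVP//B3LYP-D3(BJ)/def2-SVP in the gas phase and the energies are given in enthalpy, unless something else is named; a barrier is counted from the complex of the two partners. The far end of the path comes with a reaction energy of -62.3 kcal/mol in enthalpy between the minima at the two ends of the path at ωB97M-V/def2-TZVP//B3LYP-D3(BJ)/def2-SVP in the gas phase. How much does the choice of functional matter for the climb? One functional returns a barrier of 19.0 kcal/mol in enthalpy above the complex of the two partners at B3LYP-D3(BJ)/def2-TZVP//B3LYP-D3(BJ)/def2-SVP in the gas phase. Another returns a barrier of 24.3 kcal/mol in enthalpy above the complex of the two partners at M06-2X/def2-TZVP//B3LYP-D3(BJ)/def2-SVP in the gas phase. Does a surrounding medium matter? Going from the gas phase to the SMD (solvation model based on density) continuum model of acetonitrile at B3LYP-D3(BJ)/def2-SVP, in electronic energy, moves the barrier, counted from the complex of the two partners, by 0.3 kcal/mol, which counts as about the same. The value I commit to is a barrier of 21.8 kcal/mol in enthalpy above the complex of the two partners at ωB97M-V/def2-TZVP//B3LYP-D3(BJ)/def2-SVP in the gas phase. The blind forecast of 25.0 kcal/mol for the barrier in enthalpy above the complex of the two partners at ωB97M-V/def2-TZVP//B3LYP-D3(BJ)/def2-SVP in the gas phase lies 3.2 kcal/mol over the calculated value.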